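Read from `FC(F)(F)c1ccc([C:5]([CH:6]=[CH2:2])=[N+:4]=[N-:9])cc1>>FC(F)(F)c1ccc([C:5]2=[CH:6][CH2:2][N:9]=[N:4]2)cc1`, the drawing asks for one bond to be made, C2-N9, and for none to be broken. As drawn, from left to right, this step is a 1,5-electrocyclisation of a vinyldiazo compound to a 3H-pyrazole. The reactant `[CH2:2]=[CH:6][C:5](=[N+:4]=[N-:9])c1ccc(C(F)(F)F)cc1` contains an open chain of five heavy atoms, running C2, C6, C5, N4, N9, and the two ends of that chain are the atoms of the new bond. C2 is a terminal methylene carbon, double-bonded to C6, and C6 bears one hydrogen. C5 is the diazo carbon, with three neighbours: C6, N4 and a carbon of a benzene ring. That benzene ring carries a trifluoromethyl group para to C5. N4, the inner nitrogen, bears the formal positive charge, and N9, the terminal nitrogen, bears the formal negative charge. As the new bond closes, C2-C6 drops to a single bond and C6-C5 rises to a double bond. The double bond between the diazo carbon and the inner nitrogen becomes a single bond. The product `FC(F)(F)c1ccc([C:5]2=[CH:6][CH2:2][N:9]=[N:4]2)cc1` holds a new five-membered ring of three carbons and two adjacent nitrogens, and it has no formal charges. In that ring C2 is a methylene carbon bearing N9, C6 bears its hydrogen and the double bond to C5, C5 bears the aryl group, and N4 and N9 are joined by a double bond. The geometries come from B3LYP-D3(BJ)/def2-SVP; the barriers, electronic energies in the gas phase, count from the reactant at its lowest located minimum. Between B3LYP/def2-SVP and B3LYP-D3(BJ)/def2-SVP this step's barrier moves by -0.3 kcal/mol: from 24.3 kcal/mol to 24.0 kcal/mol. Over 65 steps of the class, computed alike, that change has a median of -0.3 kcal/mol; its middle eight tenths run from -0.7 kcal/mol to -0.1 kcal/mol: this step lies inside that span. In the median the class hardly moves, by -0.3 kcal/mol: what matters is the allowance; for a next step of this class computed alike, add the class's median to its barrier at B3LYP/def2-SVP and allow 0.4 kcal/mol either way for the barrier at B3LYP-D3(BJ)/def2-SVP: the sum lay that near in eight of ten or more of the steps counted. Left as it stands, this step's 24.3 kcal/mol at B3LYP/def2-SVP lies 0.3 kcal/mol from its barrier at B3LYP-D3(BJ)/def2-SVP; once the median is added the distance is 0.0 kcal/mol (the sum: 24.0 kcal/mol): within the allowance. The 65 steps counted include this step.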